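`CC(C)/[CH:7]=[S+:6]/[O-:4].FC(F)(F)[C:8]#[CH:9]>>CC(C)[C@H:7]1[S:6][O:4][C:8](C(F)(F)F)=[CH:9]1`

`Brc1ccc(/[CH:7]=[S+:6]/[O-:4])cc1.FC(F)(F)[C:8]#[CH:9]>>FC(F)(F)[C:8]1=[CH:9][C@@H:7](c2ccc(Br)cc2)[S:6][O:4]1`

Taken from left to right as drawn, the one reaction is a 1,3-dipolar cycloaddition of a sulfine (a thiocarbonyl oxide) to an alkyne and so is the other.

One swap separates the two structures: the isopropyl member has an isopropyl group on C7, and the 4-bromophenyl member has a 4-bromophenyl group there. Left-hand side, in each member: two molecules. One is the sulfine, with C7 double-bonded to S6 and S6 bonded to O4; S6 carries a formal plus charge, O4 a formal minus charge. The other is the alkyne, with a triple bond between C9 and C8, a trifluoromethyl group on C8 and a hydrogen on C9. Right-hand side, in each member: one neutral molecule with a five-membered ring, running C7, S6, O4, C8, C9 and back to C7.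

Changes, alike in both members: C7-C9 forms and O4-C8 forms, so two new bonds join the two molecules into one. C7-S6 drops to a single bond, C9-C8 goes from triple to double, and the formal charges on S6 and O4 are gone. No drawn bond breaks.

Now the changed group. It sits directly on C7, an atom whose bonds change. On the left, C7 is the sulfine carbon; on the right, it is a ring carbon bonded to S6, C9, the group and a hydrogen. In the 4-bromophenyl member, the bromine stands at the para position of the benzene ring, further off from C7.

Two reaction energies within 1.0 kcal/mol of each other are too close to call; otherwise the more negative one is named as the lower; right-hand side less left-hand side, taken between the separate, relaxed molecules of the two sides: that is either member's reaction energy; what is compared throughout is the electronic reaction energy in the gas phase; the structures of reactants and products were optimised once, at B3LYP-D3(BJ)/def2-SVP, and both levels use them.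

The reaction energies at B3LYP-D3(BJ)/def2-SVP are -70.5 kcal/mol (the isopropyl member) and -65.7 kcal/mol (the 4-bromophenyl member), so that the isopropyl member lies 4.8 kcal/mol lower.

At ωB97M-V/def2-TZVP the isopropyl member shows a reaction energy of -57.6 kcal/mol, the 4-bromophenyl member one of -56.3 kcal/mol; the difference comes to 1.3 kcal/mol, and the lower value belongs to the isopropyl member.

Run the 4-bromophenyl member's reaction forwards and the isopropyl member's backwards, on paper: the energy of that exchange is the 4-bromophenyl member's reaction energy less the isopropyl member's.

The step from B3LYP-D3(BJ)/def2-SVP to ωB97M-V/def2-TZVP changes the reaction energy of the isopropyl member by +12.9 kcal/mol and that of the 4-bromophenyl member by +9.4 kcal/mol; the difference reads +4.8 kcal/mol at B3LYP-D3(BJ)/def2-SVP and +1.3 kcal/mol at ωB97M-V/def2-TZVP and so changes by 3.5 kcal/mol.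

Within the class (566 counted pairs from 461 reactions), the median sizes are 11.6 kcal/mol for the shift of a reaction energy and 0.6 kcal/mol for the change of a difference; in eight pairs out of ten the change stays at 1.8 kcal/mol or less; a lower member can be named at B3LYP-D3(BJ)/def2-SVP in 435 pairs: at ωB97M-V/def2-TZVP the same member is lower in 374, the other in none, and the call is too close in 61; this pair is part of that count.

If the pair is a new one of this class, estimate the difference at ωB97M-V/def2-TZVP by the one at B3LYP-D3(BJ)/def2-SVP; eight times out of ten the two lie within 1.8 kcal/mol; the lower member stays the lower in 374 of 435 pairs that can be ranked; the 0.6 kcal/mol of a difference compares with 11.6 kcal/mol for a reaction energy on its own: at least double; the accuracy of either level is not what these counts test.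

In this pair the difference changes by 3.5 kcal/mol, outside the rule's 1.8 kcal/mol; the ranking is the same both times: the isopropyl member lies lower at B3LYP-D3(BJ)/def2-SVP and at ωB97M-V/def2-TZVP.

How often such an estimate holds was counted on some computed cases of the class; for further cases it may hold less often.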